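Bonds to make and break, as drawn in `O=C(C[C:5](CC(=O)C(F)(F)F)=[O+:7][O-:2])C(F)(F)F.C[OH:1]>>C[O:1][C:5](CC(=O)C(F)(F)F)(CC(=O)C(F)(F)F)[O:7][OH:2]`: C5-O1 and O2-H1 are made, O1-H1 is broken. As drawn, from left to right, this step is an addition of the O-H bond of a single water or alcohol molecule across a carbonyl oxide, computed in the gas phase.

Left side, two molecules. One is `O=C(C[C:5](CC(=O)C(F)(F)F)=[O+:7][O-:2])C(F)(F)F`, the carbonyl oxide, with C5 as its carbonyl carbon. C5 is double-bonded to O7; O7 bears a formal plus charge and is joined to the terminal O2, which bears a formal minus charge. C5 also carries two identical arms, each a methylene group leading to a ketone carbonyl that ends in a trifluoromethyl group, so the two sides of C5 can't be told apart as drawn. The other molecule is methanol, `C[OH:1]`, where O1 bears a methyl group and H1.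

Right side, one molecule, `C[O:1][C:5](CC(=O)C(F)(F)F)(CC(=O)C(F)(F)F)[O:7][OH:2]`, with no formal charges. No atom leaves: this product holds every atom of the two starting molecules. C5-O7 drops to a single bond, and C5 is now a saturated carbon with four single bonds. O1 has lost its hydrogen and now bridges the methyl group and C5, as the oxygen of a methoxy group. O2 is the end of a hydroperoxide group, with the former H1 on it, and O7 links that group to C5. With its two identical arms, C5 is no stereocentre in the product.

In this class two molecules become one; a single level serves throughout, B3LYP-D3(BJ)/def2-SVP in the gas phase, for geometries and harmonic frequencies too; both reaction energies are differences between the separate, relaxed molecules of the two sides, product side less reactant side. This step has an electronic reaction energy of -47.5 kcal/mol; with zero-point energy it stands at -43.5 kcal/mol: a correction of +4.0 kcal/mol. The correction is a change in zero-point energy, the energy that every vibration keeps even at absolute zero: two molecules end as one, so free motion has turned into further vibrations, and the product side holds more zero-point energy. Over all 22,029 computed steps in which two molecules become one, whatever their class, none larger than 28 non-hydrogen atoms, the corrections have their median at +4.5 kcal/mol; +3.4 kcal/mol to +5.6 kcal/mol holds four in five; where no class is known, add 4.5 kcal/mol to the electronic reaction energy and keep a margin of 1.1 kcal/mol. That count is mostly of cycloadditions, though, and a whole class of any kind can lie outside its margin. Among 95 counted steps of this class the median correction is +3.7 kcal/mol; +2.9 kcal/mol to +4.9 kcal/mol holds four in five; this step lies inside that range. To estimate the reaction energy with zero-point energy of a further step of this class, add 3.7 kcal/mol to its electronic reaction energy and allow 1.2 kcal/mol (how far that range reaches from its median); neither margin says how accurate a reaction energy is at this level: each measures the spread of the correction. Here the rule by the count of molecules yields -43.0 kcal/mol and the calculation -43.5 kcal/mol: a gap of 0.5 kcal/mol, inside that rule's margin of 1.1 kcal/mol. By the class's median, -47.5 kcal/mol plus 3.7 kcal/mol, the estimate for this step is -43.8 kcal/mol: a gap of 0.3 kcal/mol to the computed -43.5 kcal/mol, inside the class's margin of 1.2 kcal/mol; here the class's rule comes nearer.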